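Two bonds have to be made and two broken, named by the labels of the drawn reaction, `C[C:7]1=[CH:1][CH2:6][CH2:11][CH:10]=[C:8]1c1ccccn1.[CH:4]#[CH:5]>>C[c:7]1[cH:1][cH:6][cH:11][cH:10][c:8]1-c1ccccn1.[CH2:4]=[CH2:5]`: H6-C4 and H11-C5 form, H6-C6 and C11-H11 break. As drawn, from left to right, this step is a transfer of two hydrogens from a cyclohexadiene to an alkyne, drawn as one step. The cyclohexadiene, `C[C:7]1=[CH:1][CH2:6][CH2:11][CH:10]=[C:8]1c1ccccn1`, is a six-membered ring of C7, C1, C6, C11, C10 and C8. Its two double bonds are C7-C1 and C10-C8, and C8-C7 is the single bond between them. C7 bears a methyl group, and C8 bears a pyridine ring, attached through the ring carbon next to the nitrogen. C1 and C10 each bear one hydrogen. C6 and C11 are neighbouring methylene carbons, joined by the single bond C6-C11: C6 bears H6 and one further hydrogen, C11 bears H11 and one further hydrogen. The alkyne, `[CH:4]#[CH:5]`, is ethyne: C4 and C5 share a triple bond, and each bears one hydrogen. Around the ring, C6-C1, C6-C11, C11-C10 and C8-C7 gain double-bond character, and C7-C1 and C10-C8 lose the double bonds drawn for them. C4-C5 drops from a triple bond to a double bond. What is new in the products is a benzene ring on those six carbons, with one hydrogen left on each of C6 and C11, and an ethene with the former H6 on C4 and the former H11 on C5. The two barriers are taken from the separated molecules; one level serves throughout, B3LYP-D3(BJ)/def2-SVP, for geometries and harmonic frequencies too; free energies are for ideal gases at 1 atm each, 298.15 K; in this class two molecules meet at the saddle point. The Gibbs free energy of activation is the electronic barrier plus the changes in zero-point energy and thermal enthalpy, plus the entropy term, which is minus the temperature times the change in entropy. In electronic energy the barrier is 23.4 kcal/mol, in free energy 30.5 kcal/mol: this step's correction comes to +7.1 kcal/mol. Two molecules become one unit at the saddle point, so free motion turns into vibration: the entropy term alone comes to +10.6 kcal/mol. Counted over 46 of the class's steps, the correction has a median of +7.6 kcal/mol; the middle four fifths reach from +7.1 kcal/mol to +9.1 kcal/mol; the step told here lies at the lower end of that range. An estimate for a further step of the class: its electronic barrier and 7.6 kcal/mol on top, give or take 1.5 kcal/mol; at least four counted steps in five bear that out. Here: 31.0 kcal/mol by the sum, 30.5 kcal/mol by the calculation: 0.5 kcal/mol apart, inside the margin. This step's electronic barrier is better taken from ωB97M-V/def2-TZVP, which on the same geometries gives 34.3 kcal/mol.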